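`C1CC1[N+:1](=[CH2:7])[O-:4].C/[CH:3]=[CH:6]/C=O`

Let us take this cycloaddition slowly, and start with the bookkeeping of bonds. C7-C6 forms and O4-C3 forms; those are the two new bonds. Inside the partners, C7-N1 drops to a single bond and C6-C3 drops to a single bond. Here is the whole reaction with its labels: `C1CC1[N+:1](=[CH2:7])[O-:4].C/[CH:3]=[CH:6]/C=O>>C[C@@H:3]1[O:4][N:1](C2CC2)[CH2:7][C@H:6]1C=O`.

Who brings what? One reactant is `C1CC1[N+:1](=[CH2:7])[O-:4]`. In it N1 carries a cyclopropyl ring and a formal positive charge, it is doubly bonded to the methylene carbon C7, and it holds O4, which bears the formal negative charge. The other reactant is `C/[CH:3]=[CH:6]/C=O`. Its double bond joins C3, which carries a methyl group, to C6, which carries the aldehyde group. Now look at the product, `C[C@@H:3]1[O:4][N:1](C2CC2)[CH2:7][C@H:6]1C=O`. You can trace a ring in it from C3 to O4 to N1 to C7 to C6 and back to C3, five atoms in all. The methyl group is still on C3, the aldehyde group still on C6, the cyclopropyl ring still on N1.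

At the transition state the reacting atoms form a ring of five atoms, and the arrangement is endo, with the enal s-cis.

What do you want to know from here? How many stages does the path have? Where along it does the transition state lie? How long are the two new bonds at chosen points of the path? And how high is the climb?

Two conventions are needed for that. For the bonds, by bond order is meant the Wiberg bond order in the IAO basis, by charge the IAO charge. For the energies, barriers are counted from the complex of the two partners; unless something else is named they are given in electronic energy, in the gas phase, at B3LYP-D3(BJ)/def2-SVP.

Take the number of stages to begin with: the path runs in one stage.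

Now walk the path from the reactant end, and keep your eye on the two gaps, the one between C7 and C6 and the one between O4 and C3. Near the start of the stretch, at 4% of the stretch of the path in which the bonds change the electronic energy at B3LYP-D3(BJ)/def2-SVP in the gas phase is 2.7 kcal/mol above the complex of the two partners, with C7-C6 at 2.76 Å (bond order 0.06), O4-C3 at 2.39 Å (0.11).

What to look at next? The same two distances and their bond orders, at a point further on, beside the energy there. In the calculation, at 49% of that stretch the energy is 11.2 kcal/mol, with C7-C6 at 2.25 Å (bond order 0.32), O4-C3 at 1.95 Å (0.42).

Where is the top? According to the computed path, the transition state lies at 53% of the stretch of the path in which the bonds change. And how does that place it among the bond changes? Here judged by how far the bond changes have come, the transition state is central.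

You will also ask for each new bond when it reaches its own midpoint. For the carbon-oxygen bond, O4-C3 is half changed at 53% of the stretch of the path in which the bonds change. For the carbon-carbon bond, C7-C6 is half changed at 63% of that stretch.

That leaves the height. The path's own summit corresponds to an 11.4 kcal/mol barrier in electronic energy above the complex of the two partners at B3LYP-D3(BJ)/def2-SVP in the gas phase. Does a second level on the same geometry give a different figure? It gives a 13.3 kcal/mol barrier in electronic energy above the complex of the two partners at ωB97M-V/def2-TZVP//B3LYP-D3(BJ)/def2-SVP in the gas phase.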